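Start at the reactant end. Here is the step as drawn: `COC(=O)C[C:4]#[N+:7][S-:8].CC(C)(C)[C:2]#[CH:6]>>COC(=O)C[c:4]1[n:7][s:8][cH:6][c:2]1C(C)(C)C`. As drawn, from left to right, this step is a 1,3-dipolar cycloaddition of a nitrile sulfide to an alkyne.

I take the left molecule. A methyl ester sits on a methylene carbon, and that carbon is bonded to C4. C4 has a triple bond to N7. N7 carries the positive formal charge. S8 is bonded to N7 and carries the negative one. Now the right molecule. C2 bears the tert-butyl group and has a triple bond to C6. C6 bears the one hydrogen of the alkyne.

Next I read the right side of the arrow. The product holds a five-membered ring. Going round it I meet C4, N7, S8, C6 and C2, and C2 is bonded back to C4. So two new bonds must form: C4-C2 and S8-C6. C4-N7 and C2-C6 are triple on the left and ring bonds on the right. The ester arm stays on C4, the tert-butyl group stays on C2, and the hydrogen stays on C6. That settles the bookkeeping.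

Now I fix my terms. The level is B3LYP-D3(BJ)/def2-SVP in the gas phase and the energies are given in electronic energy, unless something else is named; a barrier is counted from the complex of the two partners. The bond orders are of Wiberg's kind, in the IAO basis.

I commit to watching two pairs of atoms: C4 with C2, and S8 with C6. At 3% of the stretch of the path in which the bonds change the electronic energy at B3LYP-D3(BJ)/def2-SVP in the gas phase is 17.3 kcal/mol above the complex of the two partners, with C4-C2 at 2.75 Å (bond order 0.06), S8-C6 at 2.85 Å (0.09).

Where does the transition state lie? The transition state comes at 25% of the stretch of the path in which the bonds change.

How far have the bond changes come there? Judged by how far the bond changes have come, the transition state is early.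

How high is the top? The calculation gives a 21.2 kcal/mol barrier in electronic energy above the complex of the two partners at B3LYP-D3(BJ)/def2-SVP in the gas phase, and beside it stands a 23.1 kcal/mol barrier in electronic energy above the complex of the two partners at ωB97M-V/def2-TZVP//B3LYP-D3(BJ)/def2-SVP in the gas phase.

Do C4-C2 and S8-C6 change together, or one after the other? S8-C6 and C4-C2 are about equally far along at the transition state.

And across the whole stretch? C4-C2 is half changed at 49% of the stretch of the path in which the bonds change, and S8-C6 is half changed at 48% of that stretch.

How many stages does the path have? The path has a single stage.

I go back to the same two pairs, C4 with C2 and S8 with C6. At 75% of the stretch of the path in which the bonds change the electronic energy at B3LYP-D3(BJ)/def2-SVP in the gas phase is 26.4 kcal/mol below the complex of the two partners, with C4-C2 at 1.69 Å (bond order 0.98), S8-C6 at 2.14 Å (0.93).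

The point at 75% of that stretch is not the path's end: its energy stands 43.4 kcal/mol above the minimum at the product end of the path. For the whole step I note a reaction energy in electronic energy between the minima at the two ends of the path at B3LYP-D3(BJ)/def2-SVP in the gas phase that comes to -69.8 kcal/mol. This step's reaction energy is better taken from ωB97M-V/def2-TZVP, which on the same geometries gives -77.7 kcal/mol.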